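`C[Se@@:4](=[O:6])[CH2:5]/[CH:1]=[CH:9]/C1CC1`

Five atoms make up the ring in which the bonds change at the transition state: Se4, O6, C9, C1 and C5, all labelled in the reaction `C[Se@@:4](=[O:6])[CH2:5]/[CH:1]=[CH:9]/C1CC1>>C[Se:4][O:6][C@H:9](C1CC1)[CH:1]=[CH2:5]`.

As drawn, from left to right, this step is a [2,3]-sigmatropic rearrangement of an allylic sulfoxide or selenoxide (the Mislow-Evans type).

Read the two sides. In the reactant, selenium carries a methyl group, the oxygen O6 and the methylene carbon C5, and the double bond joins C1 to C9, where the cyclopropyl group stands. In the product, selenium keeps its methyl group and is bonded to O6, and O6 is bonded to C9. The C9-O6 bond forms and the C5-Se4 bond breaks. C9-C1 drops to a single bond, C1-C5 rises to a double bond, and Se4-O6 drops to a single bond.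

A barrier for this saddle point is a number with conditions attached, and a sceptic asks for those conditions. Which kind of energy is being quoted? Which level of theory stands behind it? How far apart do the figures lie when either one is exchanged?

The convention comes before any figure: what follows is electronic energy at ωB97M-V/def2-TZVP on geometries from B3LYP-D3(BJ)/def2-SVP in the gas phase wherever nothing else is named, with each barrier counted from the reactant at its lowest located minimum. On that footing, the calculation finds a barrier in electronic energy above the reactant at its lowest located minimum at ωB97M-V/def2-TZVP//B3LYP-D3(BJ)/def2-SVP in the gas phase that comes to 16.8 kcal/mol.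

What happens once the nuclei vibrate? Counting the zero-point vibrations brings a barrier in electronic energy with zero-point energy above the reactant at its lowest located minimum at ωB97M-V/def2-TZVP//B3LYP-D3(BJ)/def2-SVP in the gas phase that comes to 16.2 kcal/mol. The thermal terms come next, and the enthalpy scale has a barrier in enthalpy above the reactant at its lowest located minimum at ωB97M-V/def2-TZVP//B3LYP-D3(BJ)/def2-SVP in the gas phase that comes to 15.9 kcal/mol. The step to free energy then yields a barrier in free energy (harmonic, 1 atm) above the reactant at its lowest located minimum at ωB97M-V/def2-TZVP//B3LYP-D3(BJ)/def2-SVP in the gas phase that comes to 16.8 kcal/mol.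

The soft vibrations need a closer look. In the treatment of low modes after Grimme, each vibration's entropy lies between that of a harmonic oscillator and that of a free rotor, the softer the vibration the closer to the rotor, while zero-point energy and enthalpy stay harmonic. That treatment yields a barrier in free energy (low modes after Grimme, 1 atm) above the reactant at its lowest located minimum at ωB97M-V/def2-TZVP//B3LYP-D3(BJ)/def2-SVP in the gas phase that comes to 16.5 kcal/mol.

Does the standard state matter? The harmonic route now has a barrier in free energy (harmonic, 1 M) above the reactant at its lowest located minimum at ωB97M-V/def2-TZVP//B3LYP-D3(BJ)/def2-SVP in the gas phase that comes to 16.8 kcal/mol. The route through the low modes has a barrier in free energy (low modes after Grimme, 1 M) above the reactant at its lowest located minimum at ωB97M-V/def2-TZVP//B3LYP-D3(BJ)/def2-SVP in the gas phase that comes to 16.5 kcal/mol.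

What remains to be known is the effect of the level of theory on one unchanged set of structures. Keeping the structures of the saddle point and of the minima on both sides as B3LYP-D3(BJ)/def2-SVP gave them, the barrier in electronic energy above the reactant at its lowest located minimum in the gas phase is 9.0 kcal/mol at B3LYP-D3(BJ)/def2-SVP, 11.3 kcal/mol at B3LYP-D3(BJ)/def2-TZVP, 12.3 kcal/mol at PBE0-D3(BJ)/def2-SVP, 14.7 kcal/mol at PBE0-D3(BJ)/def2-TZVP and 16.8 kcal/mol at ωB97M-V/def2-TZVP. The basis set is the first thing to exchange: going from B3LYP-D3(BJ)/def2-SVP to B3LYP-D3(BJ)/def2-TZVP//B3LYP-D3(BJ)/def2-SVP, in electronic energy in the gas phase, raises the barrier, counted from the reactant at its lowest located minimum, by 2.3 kcal/mol. The functional is the second: going from B3LYP-D3(BJ)/def2-SVP to PBE0-D3(BJ)/def2-SVP//B3LYP-D3(BJ)/def2-SVP, in electronic energy in the gas phase, raises the barrier, counted from the reactant at its lowest located minimum, by 3.3 kcal/mol. With both exchanged at once, going from B3LYP-D3(BJ)/def2-SVP to PBE0-D3(BJ)/def2-TZVP//B3LYP-D3(BJ)/def2-SVP, in electronic energy in the gas phase, raises the barrier, counted from the reactant at its lowest located minimum, by 5.7 kcal/mol.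

Where does the step lead? The path has a -16.7 kcal/mol reaction energy in electronic energy between the minima at the two ends of the path at B3LYP-D3(BJ)/def2-SVP in the gas phase. It also has a -14.3 kcal/mol reaction energy in electronic energy between the minima at the two ends of the path at ωB97M-V/def2-TZVP//B3LYP-D3(BJ)/def2-SVP in the gas phase.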